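`CC(C)/[CH:5]=[S+:3]/[O-:6].C1CC([CH:1]=[CH2:4])C1>>CC(C)[C@@H:5]1[S:3][O:6][C@@H:1](C2CCC2)[CH2:4]1`

`CC(C)/[CH:5]=[S+:3]/[O-:6].Brc1ccc([CH:1]=[CH2:4])cc1>>CC(C)[C@@H:5]1[S:3][O:6][C@@H:1](c2ccc(Br)cc2)[CH2:4]1`

As drawn, from left to right, either reaction is a 1,3-dipolar cycloaddition of a sulfine (a thiocarbonyl oxide) to an alkene.

One group differs, and nothing else: the substituent on C1 of the alkene is a cyclobutyl ring in the cyclobutyl member and a bromine-bearing benzene ring in the 4-bromophenyl member. The sulfine is the same in both. Its central sulfur, S3, carries the positive formal charge, with a double bond to C5 and a single bond to O6, and O6 carries the negative one. C5 also has one hydrogen and an isopropyl group. Each alkene is terminal and monosubstituted: C4 is the bare methylene end, and C1 is the inner carbon, with one hydrogen and the varied group. In the cyclobutyl member, C1 is attached directly to a carbon of a saturated four-membered ring. In the 4-bromophenyl member, C1 is attached directly to a benzene ring, with bromine on the ring carbon opposite.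

The bond changes are the same for both members. C5-C4 forms and O6-C1 forms. C5-S3 drops to a single bond, and C4-C1 drops to a single bond. The varied group sits directly on C1, one end of the new O6-C1 bond.

Each product has a saturated five-membered ring of three carbons, one sulfur and one oxygen, with no formal charges. Going round it: C5, S3, O6, C1, C4, back to C5. The isopropyl group stays on C5 and the varied group on C1, and both carbons are drawn as stereocentres.

The two barriers have the same kind of zero: the separated molecules; each structure is optimised at B3LYP-D3(BJ)/def2-SVP, and the harmonic frequencies are computed on it at the same level; gaps of 1.0 kcal/mol or less are left uncalled; the level B3LYP-D3(BJ)/def2-SVP and the gas phase apply to every barrier here; a zero-point-corrected energy holds the electronic energy and the zero-point energy of the harmonic vibrations.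

In electronic energy one finds a barrier of 7.3 kcal/mol for the cyclobutyl member and of 6.0 kcal/mol for the 4-bromophenyl member: the two lie 1.3 kcal/mol apart, and the 4-bromophenyl member has the lower barrier.

The barriers in the zero-point-corrected energy are 8.6 kcal/mol for the cyclobutyl member and 7.3 kcal/mol for the 4-bromophenyl member, a gap of 1.3 kcal/mol with the 4-bromophenyl member as the lower.

From electronic energy to the zero-point-corrected energy the cyclobutyl member's barrier moves by +1.3 kcal/mol and the 4-bromophenyl member's by +1.3 kcal/mol: taken as the 4-bromophenyl member's barrier less the cyclobutyl member's, the gap is -1.3 kcal/mol before the change and after, the same to the tenth.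

For the 436 pairs counted in this class, which 356 reactions make up, a barrier's move has a median size of 1.5 kcal/mol, a gap's move one of 0.1 kcal/mol, and eight of ten gaps move by no more than 0.3 kcal/mol; of the 297 pairs whose gap is called in electronic energy, the order in the zero-point-corrected energy is the same in 288, the reverse in none and too close to call in 9; the count takes in this pair too.

Should a further pair of this class come up, the estimate of the gap in the zero-point-corrected energy is the gap in electronic energy, to within 0.3 kcal/mol in eight cases of ten; against a gap's 0.1 kcal/mol, a barrier's own median move is 1.5 kcal/mol: twice as much or more; the 0.3 kcal/mol comes from the spread of the gaps' moves and says nothing of the error of the harmonic treatment.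

This pair's gap moves by 0.0 kcal/mol, within the allowance of 0.3 kcal/mol; the 4-bromophenyl member has the lower barrier in electronic energy and in the zero-point-corrected energy alike: the order holds.

How often such an estimate holds was counted on some computed cases of the class; for further cases it may hold less often.

Each member's transition state is the exo one; the endo paths are not compared here. The def2-SVP basis is too small for the bonds of oxidised sulfur. On the same geometries the more reliable ωB97M-V/def2-TZVP gives electronic barriers of 18.2 kcal/mol for the cyclobutyl member and 17.6 kcal/mol for the 4-bromophenyl member.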